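Start with what sits on the reacting atoms in `Cl[C:7]#[N+:2][O-:5].COC(=O)[C:8](OC(C)=O)=[CH2:1]>>COC(=O)[C@@:8]1(OC(C)=O)[O:5][N:2]=[C:7](Cl)[CH2:1]1`. The step drawn here, read from left to right, is a 1,3-dipolar cycloaddition of a nitrile oxide to an alkene.

The molecule `[O-:5][N+:2]#[C:7]Cl` is a chain of four heavy atoms: a chlorine on C7, C7 joined to N2 by a triple bond, and N2 joined to O5 by a single bond. N2 carries a positive formal charge and O5 a negative one. C7 bears the chlorine as its one substituent, and this molecule has no hydrogen at all.

The other molecule, `[CH2:1]=[C:8](OC(C)=O)C(=O)OC`, has a carbon-carbon double bond between C1 and C8. C1 is a methylene end, with two hydrogens and no other group. C8 has no hydrogen; it bears an acetoxy group, joined through an oxygen, and a methyl ester group, joined through its carbonyl carbon. So both substituents of this alkene stand at one end of the double bond, on C8.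

Four atoms take part in the new connections: C7 and O5 from the nitrile oxide, C1 and C8 from the alkene. C7-C1 forms, which joins the carbon bearing the chlorine to the methylene end. O5-C8 forms, which joins the oxygen to the carbon bearing the two groups. C1-C8 drops to a single bond.

What is new in `COC(=O)[C@:8]1(OC(C)=O)[CH2:1][C:7](Cl)=[N:2][O:5]1` is a five-membered ring of C8, O5, N2, C7 and C1, with no formal charges. C7 keeps its chlorine and has a double bond to N2, C1 is a ring methylene, and C8 holds the acetoxy and ester groups beside O5 and is drawn as a stereocentre of one hand.

Barriers from the complex of the two partners, in electronic energy, in the gas phase, on geometries optimised at B3LYP-D3(BJ)/def2-SVP. The two molecules first bind to a complex that lies 5.2 kcal/mol below them at M06-2X/def2-TZVP; from the separated molecules the saddle point stands at 9.5 kcal/mol: the barriers here count from the complex, where the climb starts. From M06-2X/def2-TZVP to ωB97M-V/def2-TZVP this step's barrier goes from 14.7 kcal/mol to 13.2 kcal/mol: by -1.5 kcal/mol. For that change the class's median is -2.7 kcal/mol over 1,474 steps computed alike; eight of ten lie between -3.3 kcal/mol and -1.8 kcal/mol; this step lies over the upper end of that span. The barrier at M06-2X/def2-TZVP with the class's median added came within 0.9 kcal/mol of the barrier at ωB97M-V/def2-TZVP in eight of ten or more of these steps: allow for as much on a next step of the class. For this step the sum is 12.0 kcal/mol and the barrier at ωB97M-V/def2-TZVP 13.2 kcal/mol: 1.2 kcal/mol apart, outside the allowance; taken as it is, the barrier at M06-2X/def2-TZVP misses that at ωB97M-V/def2-TZVP by 1.5 kcal/mol; this step is itself among the 1,474 steps counted.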